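`O=C[C:4](C=O)=[S+:5][O-:1].COC(=O)[C:2]#[C:3]C(F)(F)F`

I have to make two bonds, C4-C2 and O1-C3, in this step: `O=C[C:4](C=O)=[S+:5][O-:1].COC(=O)[C:2]#[C:3]C(F)(F)F>>COC(=O)[C:2]1=[C:3](C(F)(F)F)[O:1][S:5][C:4]1(C=O)C=O`. I read the left side. O1 carries the negative charge and S5 the positive one. C4 is double-bonded to S5 and bears two formyl groups. C2 and C3 are joined by a triple bond. C2 bears the ester group and C3 the trifluoromethyl group. So C2 bonds to C4, and C3 bonds to O1. C4-S5 drops to a single bond. C2-C3 goes from a triple bond to a double bond. The new ring on the right has five atoms: C2, C3, O1, S5 and C4.

The step drawn here, read from left to right, is a 1,3-dipolar cycloaddition of a sulfine (a thiocarbonyl oxide) to an alkyne.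

At the saddle point the reacting atoms form a ring of five atoms. The saddle point and the minima on both sides were optimised at B3LYP-D3(BJ)/def2-SVP. Every other level is a single point on those geometries. Two questions are open. How high is the saddle point at each level? And how far apart do the levels put it?

I start with the level of the geometries. For a start, here the level is B3LYP-D3(BJ)/def2-SVP in the gas phase, energies are told in electronic energy and a barrier is measured from the separated molecules, save where something else is named. On that footing the calculation finds a barrier of 6.7 kcal/mol in electronic energy above the separated molecules at B3LYP-D3(BJ)/def2-SVP in the gas phase. Now I keep the basis set and change the functional. That single point comes out at a barrier of 12.6 kcal/mol in electronic energy above the separated molecules at ωB97X-D/def2-SVP//B3LYP-D3(BJ)/def2-SVP in the gas phase. Then I keep that functional and change the basis set. This single point carries a barrier of 15.2 kcal/mol in electronic energy above the separated molecules at ωB97X-D/6-311+G(d,p)//B3LYP-D3(BJ)/def2-SVP in the gas phase.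

Now the reaction itself, in the same order of levels. I begin with a reaction energy of -65.8 kcal/mol in electronic energy between the separate, relaxed molecules of the two sides at B3LYP-D3(BJ)/def2-SVP in the gas phase. Next comes a reaction energy of -70.6 kcal/mol in electronic energy between the separate, relaxed molecules of the two sides at ωB97X-D/def2-SVP//B3LYP-D3(BJ)/def2-SVP in the gas phase. Then I write down a reaction energy of -62.5 kcal/mol in electronic energy between the separate, relaxed molecules of the two sides at ωB97X-D/6-311+G(d,p)//B3LYP-D3(BJ)/def2-SVP in the gas phase.

Back to the barrier, and now I set each single point against the level of the geometries. Going from B3LYP-D3(BJ)/def2-SVP to ωB97X-D/def2-SVP//B3LYP-D3(BJ)/def2-SVP, in electronic energy in the gas phase, raises the barrier, counted from the separated molecules, by 5.9 kcal/mol. Going from B3LYP-D3(BJ)/def2-SVP to ωB97X-D/6-311+G(d,p)//B3LYP-D3(BJ)/def2-SVP, in electronic energy in the gas phase, raises the barrier, counted from the separated molecules, by 8.5 kcal/mol. Outside that comparison, for steps of this kind the more reliable ωB97M-V/def2-TZVP puts the reaction energy about 7 kcal/mol higher than ωB97X-D/6-311+G(d,p) does, which would make it about -56 kcal/mol for this step. ωB97M-V/def2-TZVP also gives this step a barrier of 17.0 kcal/mol.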